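Notes to self on this step, as drawn: `c12c(c[nH]c1cccc2)-c1n(c(oc1-c1c2ccccc2[nH]c1)=O)[C@@H]([C:8]([O-:4])=O)C.C[CH2:7][Br:5]>>c1cccc2c1c(-c1oc(n([C@@H]([C:8]([O:4][CH2:7]C)=O)C)c1-c1c3ccccc3[nH]c1)=O)c[nH]2.[Br-:5]`

The forecaster pictured O4 attacking C7 from the back. Bromide would leave along nearly the same line. It reasoned that the delocalised carboxylate should be only moderately reactive. The forecaster thought the methyl group on C7 would add to the barrier. The forecaster argued that the electron-poor ring nitrogen on the alpha carbon should slightly weaken the nucleophile. The forecaster reasoned that the two indole rings could stabilise the carboxylate charge through their dipoles. The carboxylate would then have to give up part of that stabilisation as charge moved onto bromine. From these points the forecaster guessed a value for the barrier. The forecaster expected forming the ester and releasing bromide to be favourable, since bromide should be a good leaving group. The forecaster judged that the carbon-bromine bond should be stretched at the transition state. The forecaster thought O4-C7 should be long there, and it guessed a length for each bond.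

Back to the drawing for a moment. The carboxylate sits on C8 with the charge on O4, and C7 is the methylene carbon of the bromoethane, bearing Br5. O4-C7 forms and C7-Br5 breaks.

What happens here is a substitution of halide by a carboxylate.

Both energies and geometries were computed with OrbMol v2, a neural network potential.

On conventions, barriers start from the complex of both partners, as gas-phase electronic energy, where nothing else is named.

How high is the climb? The calculation shows a 17.1 kcal/mol barrier. The blind forecast of 21.0 kcal/mol for the barrier lay 3.9 kcal/mol too high. The barrier rests on a single initial conformer.

For the next numbers, the charges and the Wiberg bond orders stem from GFN2-xTB. How far have the bonds changed? The saddle point shows O4-C7 with a bond order of 0.30 at the saddle, C7-Br5 with a bond order of 0.53 and C8-O4 with a bond order of 1.42.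

Now the bond to bromine. The computation returns a C7-Br5 distance of 1.98 Å at the path's start, next to C7-Br5 at 2.47 Å at the transition state. The guess of 2.36 Å for C7-Br5 lay 0.11 Å too short.

Now the oxygen side. Here the optimised structures give an O4-C7 distance of 1.45 Å at the path's end and O4-C7 at 2.05 Å at the transition state. The guess of 2.02 Å for O4-C7 proved 0.03 Å too short. The potential was built to copy ωB97M-V in def2-TZVPD.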